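Frontier orbital energies open the account of this step, `C[C:8](=[CH2:1])[C:2](F)=[CH2:7].COC(=O)OC[CH:9]=[O:4]>>COC(=O)OC[C@H:9]1[CH2:7][C:2](F)=[C:8](C)[CH2:1][O:4]1`, and the two molecules need names for that: partner A is `[CH2:1]=[C:8](C)[C:2](=[CH2:7])F`, which bears C1, C2, C7 and C8, and partner B is `COC(=O)OC[CH:9]=[O:4]`, which bears O4 and C9. The calculation places the HOMO of partner A at -6.6 eV at B3LYP-D3(BJ)/def2-SVP and the HOMO of partner B at -7.4 eV at B3LYP-D3(BJ)/def2-SVP. Their empty counterparts are the LUMO of partner A at -1.0 eV at B3LYP-D3(BJ)/def2-SVP and the LUMO of partner B at -1.0 eV at B3LYP-D3(BJ)/def2-SVP.

Which pairing of a filled orbital with an empty one has the narrower gap? The gap from the HOMO of partner A to the LUMO of partner B at B3LYP-D3(BJ)/def2-SVP, 5.5 eV, is smaller than the gap from the HOMO of partner B to the LUMO of partner A at B3LYP-D3(BJ)/def2-SVP, 6.4 eV.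

The step drawn here, read from left to right, is a hetero-Diels-Alder reaction of a diene with a heterodienophile.

What has to change in the drawn structures? Two bonds form: C7-C9 joins a methylene end of partner A to the aldehyde carbon, and C1-O4 joins the other methylene end to the aldehyde oxygen. C2-C8 rises to a double bond, while C7-C2 and C8-C1 each drop to a single bond, and C9-O4 drops to a single bond. Fluorine sits on C2, next to C7. The methyl group sits on C8, next to C1. C9 carries a methylene group bearing the methyl carbonate. The drawn product holds a ring of six atoms, with oxygen as its one heteroatom.

Do these changes come in a single stage, and which new bond moves sooner? For what comes next, by bond order is meant the Wiberg bond order in the IAO basis, by charge the IAO charge, at B3LYP-D3(BJ)/def2-SVP. Along the path the bonds change in one stage. As for the sequence, along the path C7-C9 changes before C1-O4.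

What does the saddle point look like? Its reacting atoms form a ring of six atoms, and the shape is endo. The optimised structure has a single imaginary frequency of 539i cm-1 and C7-C9 at 1.93 Å and C1-O4 at 2.18 Å at the transition state. What lengths do the two new bonds reach once the ring has closed? The computed path shows C7-C9 at 1.54 Å at the product end of the path and C1-O4 at 1.41 Å.

How far has each new bond come at the saddle point? C7-C9 has made 54% of its change in bond order at the transition state, and C1-O4 has made 29% of its change in bond order. On average the two forming bonds stand at 41% of their change in bond order, and this is a central transition state. The drawn double bonds show a bond order of 1.43 for C9-O4 at the transition state, a bond order of 1.34 for C7-C2 and a bond order of 1.52 for C8-C1.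

Which partner gives electrons to the other? The oxygen of partner B shows O4 with a charge of -0.36 e at the reactant end of the path and O4 with a charge of -0.49 e at the transition state. On partner A, the methylene end that meets this oxygen shows C1 with a charge of -0.27 e at the reactant end of the path and C1 with a charge of -0.15 e at the transition state.

How high is the climb to this saddle point? Energies are given in enthalpy at ωB97M-V/def2-TZVP//B3LYP-D3(BJ)/def2-SVP in the gas phase and a barrier is counted from the separated molecules, unless something else is named. The calculation gives a barrier that comes to 23.7 kcal/mol in enthalpy above the separated molecules at ωB97M-V/def2-TZVP//B3LYP-D3(BJ)/def2-SVP in the gas phase.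

Does a polar continuum change that figure? The barrier, counted from the separated molecules, rises by 1.2 kcal/mol on the way from the gas phase into the SMD (solvation model based on density) continuum model of acetonitrile, at B3LYP-D3(BJ)/def2-SVP, in electronic energy.

Where does the step end? It closes with a reaction energy of -24.5 kcal/mol in enthalpy between the separate, relaxed molecules of the two sides at ωB97M-V/def2-TZVP//B3LYP-D3(BJ)/def2-SVP in the gas phase.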